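Question: for the rearrangement `CC(C)C[C@@H:2]([CH:3]=[CH2:9])[O:8][C:1]#[N:6]>>CC(C)C/[CH:2]=[CH:3]/[CH2:9][N:6]=[C:1]=[O:8]`, what would somebody who sees only the structures say about the barrier and the transition state, and what does the calculation give?

The forecaster pictured a single sigmatropic shift through a chair-like ring, in which the cyanate would turn into the isocyanate with no need for radicals or ions. The drawn structures show what has to happen. In `CC(C)C[C@@H:2]([CH:3]=[CH2:9])[O:8][C:1]#[N:6]` the oxygen O8 carries the cyano carbon C1 and sits on the allylic carbon C2, which also bears the isobutyl group and the vinyl group made of C3 and C9. In `CC(C)C/[CH:2]=[CH:3]/[CH2:9][N:6]=[C:1]=[O:8]` the nitrogen N6 is attached to C9. So O8-C2 breaks, N6-C9 forms, C2-C3 and C1-O8 rise to double bonds, C1-N6 drops from a triple to a double bond and C3-C9 drops to a single bond. The reacting atoms C2, C3, C9, N6, C1 and O8 form a ring of six atoms at the transition state.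

The forecaster reasoned that the isocyanate group should be considerably more stable than the cyanate, so that the step should run strongly downhill. It reasoned that the breaking bond should be weakened by its allylic position and by the leaving-group quality of the cyanate oxygen. The secondary carbon was expected to stabilise the partial positive character that would develop as the oxygen departs. The forecaster thought that the isobutyl group would not get in the way of the chair. From all this the barrier was expected to lie below those of ordinary ether shifts of the same kind. The forecaster inferred from the strongly downhill course that the transition state should come early. The oxygen-carbon bond should then be stretched only somewhat, and the new nitrogen-carbon bond should still be long. The forecaster argued that the linear cyanate would only be starting to bend as the nitrogen approaches the alkene terminus.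

Now the geometry of the optimised saddle point, which has a single imaginary frequency of 247i cm-1. The breaking bond starts with O8-C2 at 1.49 Å at the reactant end of the path, and the saddle point shows O8-C2 at 2.03 Å at the transition state. On this length, the forecast of 1.98 Å for O8-C2 was 0.05 Å too short, which counts as a hit. The new bond appears with N6-C9 at 2.47 Å, against N6-C9 at 1.44 Å at the product end of the path. The blind forecast of 2.28 Å for N6-C9 at the transition state was 0.19 Å too short.

How high is the climb? A word on conventions: energies are given in electronic energy at ωB97M-V/def2-TZVP//B3LYP-D3(BJ)/def2-SVP in the gas phase, unless something else is named, and a barrier is counted from the minimum at the reactant end of the path. The rearrangement has a reaction energy of -26.3 kcal/mol in electronic energy between the minima at the two ends of the path at ωB97M-V/def2-TZVP//B3LYP-D3(BJ)/def2-SVP in the gas phase. The calculation finds a barrier of 16.5 kcal/mol in electronic energy above the minimum at the reactant end of the path at ωB97M-V/def2-TZVP//B3LYP-D3(BJ)/def2-SVP in the gas phase. For that quantity, the blind forecast of 21.0 kcal/mol for the barrier in electronic energy above the minimum at the reactant end of the path at ωB97M-V/def2-TZVP//B3LYP-D3(BJ)/def2-SVP in the gas phase was 4.5 kcal/mol too high.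

How far have the bonds come at the saddle point? Here the charges are IAO charges and the bond orders are of Wiberg's kind, in the IAO basis, at B3LYP-D3(BJ)/def2-SVP. Bond by bond, O8-C2 stands at 59% of its change in bond order at the transition state, and N6-C9 stands at 17% of its change in bond order. Over both, the two forming and breaking bonds have made 38% of their change in bond order on average. As to the position of the saddle point along the path, the blind forecast that the transition state would be early holds: the transition state is early.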